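Here is the step on the board today, and I want you to read it slowly: `C1COC([C@:11]23[N:9]=[N:3][C@H:7]([N:6]=[N:1]2)[CH:5]=[CH:4]3)O1>>C1COC([c:11]2[n:9][n:3][cH:7][cH:5][cH:4]2)O1.[N:1]#[N:6]`. The forecaster pictured dinitrogen leaving the bicyclic framework in one step and a ring with three double bonds staying behind. The step drawn here, read from left to right, is a retro-Diels-Alder loss of dinitrogen from the bicyclic adduct of an azine and an alkyne.

What do you see in the reactant? You see two bridgeheads, C11 and C7, joined by three bridges of two atoms each: N9-N3, N6-N1 and C5-C4. C11 carries the dioxolane ring and C7 carries a hydrogen. Which bonds have to go? C7-N6 and N1-C11 break, and that frees N1 and N6 as dinitrogen. The atoms C11, N9, N3, C7, C5 and C4 stay behind as the ring of the product, with the dioxolane ring still on C11.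

Now put yourself in the forecaster's chair, with these drawings and no computer. What should such a step cost? The forecaster argued that the forming triple bond and the new ring should pay back much of the price of stretching the two breaking bonds. It reasoned that the second diazene bridge should weaken the carbon-nitrogen bonds as well. The forecaster concluded that the barrier should be low for a step that breaks two bonds. And where on the path should the saddle point sit? The forecaster reasoned that a strongly exothermic step should reach its transition state early. The breaking bonds should then be stretched only part of the way.

Let us go to the calculation, one item at a time. Its saddle point carries a single imaginary frequency of 416i cm-1. What of the bond at the C7 end? You start from C7-N6 measuring 1.52 Å at the reactant end of the path and arrive at C7-N6 measuring 1.69 Å at the transition state. The forecast of 1.96 Å for C7-N6 was 0.27 Å too long. Now the bond at the C11 end: you start from N1-C11 measuring 1.52 Å at the reactant end of the path and arrive at N1-C11 measuring 1.68 Å at the transition state. The forecast of 2.03 Å for N1-C11 was 0.35 Å too long. Set side by side, C7-N6 at the transition state, 1.69 Å, and N1-C11, 1.68 Å, are about the same.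

How far along the path does that put you? By bond order is meant the Wiberg bond order in the IAO basis, by charge the IAO charge, at B3LYP-D3(BJ)/def2-SVP. Look at a C7-N6 bond order of 0.70 at the transition state beside an N1-C11 bond order of 0.70. The two breaking bonds have made 23% of their change in bond order on average. The blind forecast that the transition state would be early holds: the saddle point is early. And the shape of the path? The path has a single stage, and along the path C7-N6 and N1-C11 change together. Your number for that is a synchronicity of 0.99 at the transition state.

Now the leaving pair: the calculation shows an N6-N1 bond order of 2.21 at the transition state. What about the ring that stays? There you read an N9-N3 bond order of 1.82 and a C5-C4 bond order of 1.75.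

That leaves the energies. Here the level is ωB97M-V/def2-TZVP//B3LYP-D3(BJ)/def2-SVP in the gas phase, energies are told in electronic energy and a barrier is measured from the minimum at the reactant end of the path, save where something else is named. From one end of the step to the other, the calculation has a reaction energy of -63.4 kcal/mol between the minima at the two ends of the path, in electronic energy at ωB97M-V/def2-TZVP//B3LYP-D3(BJ)/def2-SVP in the gas phase. And how high is the pass on the way there? The barrier in electronic energy above the minimum at the reactant end of the path in the gas phase, always with the saddle point and the minima on both sides as optimised at B3LYP-D3(BJ)/def2-SVP, comes to 1.2 kcal/mol at B3LYP-D3(BJ)/def2-SVP, 1.0 kcal/mol at B3LYP/6-31G(d), 1.8 kcal/mol at M06-2X/def2-TZVP, 2.3 kcal/mol at ωB97X-D/def2-TZVP and 2.2 kcal/mol at ωB97M-V/def2-TZVP. The blind forecast of 17.0 kcal/mol for the barrier in electronic energy above the minimum at the reactant end of the path at ωB97M-V/def2-TZVP//B3LYP-D3(BJ)/def2-SVP in the gas phase was 14.8 kcal/mol too high.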